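The bonds come first, read from `CC(C)[CH2:2][C:8](=O)[N-:7][Br:6]>>CC(C)[CH2:2][N:7]=[C:8]=O.[Br-:6]`. C2-N7 forms, C2-C8 breaks and N7-Br6 breaks. C8-N7 rises to a double bond, and the bromine leaves as a bromide ion, carrying the negative charge drawn on N7. The step drawn here, read from left to right, is a Hofmann rearrangement of an N-haloamide anion to an isocyanate and a halide ion.

What has to be known before anyone quotes a barrier for this step? A saddle point is one structure, yet its height above the start depends on what is being counted. Which kind of energy is meant? From which starting point is it measured? How far does the number move with each choice?

The ground rules have to stand first: the level is ωB97M-V/def2-TZVP//B3LYP-D3(BJ)/ma-def2-SVP (with p functions on hydrogen) in a conductor-like polarizable continuum model of water and the energies are given in electronic energy, unless something else is named; a barrier is counted from the reactant at its lowest located minimum; the geometries were optimised in that medium too. On those terms the step faces a barrier in electronic energy above the reactant at its lowest located minimum at ωB97M-V/def2-TZVP//B3LYP-D3(BJ)/ma-def2-SVP (with p functions on hydrogen) in a conductor-like polarizable continuum model of water that comes to 18.2 kcal/mol.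

That number describes motionless nuclei, and a sceptic asks what it leaves out. Zero-point energy is the vibrational energy that every molecule retains even in its lowest vibrational state. What happens once that term is included at both ends of the climb? The calculation then has a barrier in electronic energy with zero-point energy above the reactant at its lowest located minimum at ωB97M-V/def2-TZVP//B3LYP-D3(BJ)/ma-def2-SVP (with p functions on hydrogen) in a conductor-like polarizable continuum model of water that comes to 16.6 kcal/mol. Enthalpy is the next kind to ask about, and with it the step shows a barrier in enthalpy above the reactant at its lowest located minimum at ωB97M-V/def2-TZVP//B3LYP-D3(BJ)/ma-def2-SVP (with p functions on hydrogen) in a conductor-like polarizable continuum model of water that comes to 16.9 kcal/mol. And the free energy, taken in the harmonic treatment? Here the computed value is a barrier in free energy (harmonic, 1 atm) above the reactant at its lowest located minimum at ωB97M-V/def2-TZVP//B3LYP-D3(BJ)/ma-def2-SVP (with p functions on hydrogen) in a conductor-like polarizable continuum model of water that comes to 16.0 kcal/mol.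

A doubter next looks at the low modes, which that treatment handles in one particular way. Treating them after Grimme, the step carries a barrier in free energy (low modes after Grimme, 1 atm) above the reactant at its lowest located minimum at ωB97M-V/def2-TZVP//B3LYP-D3(BJ)/ma-def2-SVP (with p functions on hydrogen) in a conductor-like polarizable continuum model of water that comes to 16.1 kcal/mol. The standard state is still open, and it needs a number for each treatment of the low modes. With the standard state changed, the harmonic count gives a barrier in free energy (harmonic, 1 M) above the reactant at its lowest located minimum at ωB97M-V/def2-TZVP//B3LYP-D3(BJ)/ma-def2-SVP (with p functions on hydrogen) in a conductor-like polarizable continuum model of water that comes to 16.0 kcal/mol. The count after Grimme, on that same changed footing, gives a barrier in free energy (low modes after Grimme, 1 M) above the reactant at its lowest located minimum at ωB97M-V/def2-TZVP//B3LYP-D3(BJ)/ma-def2-SVP (with p functions on hydrogen) in a conductor-like polarizable continuum model of water that comes to 16.1 kcal/mol.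

One question remains: from where does the count begin? The left side of the drawing holds one species, the anion `CC(C)CC(=O)[N-]Br`. Counted from the reactant end of the path, the step has a barrier in electronic energy above the minimum at the reactant end of the path at ωB97M-V/def2-TZVP//B3LYP-D3(BJ)/ma-def2-SVP (with p functions on hydrogen) in a conductor-like polarizable continuum model of water that comes to 18.2 kcal/mol.

Where does the step lead? Its products are `CC(C)CN=C=O` and `[Br-]`. The step shows a reaction energy of -40.6 kcal/mol in electronic energy between the minima at the two ends of the path at ωB97M-V/def2-TZVP//B3LYP-D3(BJ)/ma-def2-SVP (with p functions on hydrogen) in a conductor-like polarizable continuum model of water. The calculation also finds a reaction energy of -43.3 kcal/mol in electronic energy between the minima at the two ends of the path at B3LYP-D3(BJ)/ma-def2-SVP (with p functions on hydrogen) in a conductor-like polarizable continuum model of water.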